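`C[B:4](C)[C@H:1]1[CH:9]=[CH:2][CH:3]=[C:8]1C1CC1>>C[B:4](C)[C@@H:9]1[CH:1]=[C:8](C2CC2)[CH:3]=[CH:2]1`

`C[B:4](C)[C@@H:1]1[CH:9]=[CH:2][CH:3]=[C:8]1c1cccc(F)c1>>C[B:4](C)[C@H:9]1[CH:1]=[C:8](c2cccc(F)c2)[CH:3]=[CH:2]1`

Each of the two reactions drawn here, read from left to right, is a [1,5]-sigmatropic shift of a boryl group around a cyclopentadiene ring.

The single change between the two structures is the group on C8: a cyclopropyl ring in the cyclopropyl member, a 3-fluorophenyl ring in the 3-fluorophenyl member. Each reactant is a cyclopentadiene, a ring of five carbon atoms with two double bonds and one saturated ring carbon. That saturated carbon is C1, which bears one hydrogen and a dimethylboryl group; the boron atom of this group is B4, and it carries two methyl groups. The ring atoms run C1, C9, C2, C3, C8 in that order, with C8 bonded back to C1. The drawn double bonds are C9-C2 and C3-C8. In both members the bond B4-C9 forms and the bond B4-C1 breaks, so the boron passes from C1 to its ring neighbour C9. In the same step C9-C2 drops to a single bond, C3-C8 drops to a single bond, C1-C8 rises to a double bond and C2-C3 rises to a double bond. C8 forms and breaks no bond to boron; it is bonded to C1, the atom that parts with boron, and has no direct bond to C9, the atom that receives it. Each product is again a cyclopentadiene: C9 is now the saturated ring carbon, bearing its hydrogen and the dimethylboryl group, and the varied group remains on C8, which now stands in a double bond to C1.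

Electronic energy and the level B3LYP-D3(BJ)/def2-SVP apply to every barrier here; for either member a barrier is the height above the reactant at its lowest located minimum; the geometries come from the gas phase for both media; which barrier is the lower is said only for gaps over 1.0 kcal/mol. In the gas phase, the cyclopropyl member has a barrier of 3.6 kcal/mol and the 3-fluorophenyl member one of 5.0 kcal/mol; between the two lies a gap of 1.4 kcal/mol, the cyclopropyl member being the lower. In a conductor-like polarizable continuum model of acetonitrile the barrier is 3.7 kcal/mol for the cyclopropyl member and 5.1 kcal/mol for the 3-fluorophenyl member, a gap of 1.4 kcal/mol with the cyclopropyl member as the lower. Going from the gas phase to the conductor-like model of acetonitrile, the barrier of the cyclopropyl member moves by +0.1 kcal/mol, that of the 3-fluorophenyl member by +0.1 kcal/mol; the gap, the 3-fluorophenyl member's barrier less the cyclopropyl member's, stays at +1.4 kcal/mol: unchanged to the tenth. Taking the counted pairs of the class together, 71 pairs of 53 reactions, a single barrier moves by a median of 0.1 kcal/mol, the gap of a pair by a median of 0.2 kcal/mol, signs left aside; eight of ten gaps stay within 0.9 kcal/mol; of the 45 pairs whose gap is called in the gas phase, the order in the conductor-like model of acetonitrile is the same in 30, the reverse in none and too close to call in 15; this pair is among those counted. For a further pair of this class, the gap in the gas phase stands for the gap in the conductor-like model of acetonitrile, give or take 0.9 kcal/mol in eight cases of ten; a barrier by itself moves by 0.1 kcal/mol in the median, no further than a gap (0.2 kcal/mol); these numbers are on the change of medium alone, not on how true the continuum model is. Here the gap moves by 0.0 kcal/mol, which is within the allowance of 0.9 kcal/mol; the order of the two holds, with the cyclopropyl member the lower in the gas phase as in the conductor-like model of acetonitrile.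

How often such an estimate holds was counted on some computed cases of the class; for further cases it may hold less often.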